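What can be read off the drawing before any number is asked for? The reactant `COC[C@H:2]([CH:4]=[CH2:3])[O:6][C:1]#[N:9]` has a cyanate group hanging from C2 through O6. C2 also carries a methoxymethyl group and the vinyl group made of C4 and C3, with C3 as the unsubstituted methylene end. In the cyanate group, C1 sits between O6 and N9. The product `COC/[CH:2]=[CH:4]/[CH2:3][N:9]=[C:1]=[O:6]` holds the same atoms in another arrangement. N9-C3 forms and O6-C2 breaks. C2-C4 rises to a double bond and C4-C3 drops to a single bond. Within the heteroatom group, C1-O6 rises to a double bond, while N9-C1 drops to a double bond. At the transition state the reacting atoms form a ring of six atoms.

What would somebody say who had only these drawings? The forecaster pictured a single cyclic transition state with no intermediate, so it expected the path to run in one stage. The forecaster reasoned that an isocyanate should be much more stable than a cyanate, and that the new internal double bond should be better substituted than the terminal one. From that driving force it expected a transition state close to the reactant side. The forecaster judged the cyanate oxygen a good leaving group on a secondary carbon, and it thought the nitrogen end a weak nucleophile facing an unactivated carbon. The break at oxygen should then run ahead of the new bond to nitrogen. The forecaster thought that such shifts should go easily, and it expected a barrier under that of an all-carbon shift of the same kind.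

Checking any of this needs agreed terms. For the bonds, the bond orders are of Wiberg's kind, in the IAO basis and the charges are IAO charges. For the energies, barriers are counted from the minimum at the reactant end of the path; unless something else is named they are given in electronic energy, in the gas phase, at B3LYP-D3(BJ)/def2-SVP.

Where do the two key bonds stand near the start of the stretch? In the calculation, at 3% of the stretch of the path in which the bonds change the electronic energy at B3LYP-D3(BJ)/def2-SVP in the gas phase is 6.3 kcal/mol above the minimum at the reactant end of the path, with N9-C3 at 2.80 Å (bond order 0.02), O6-C2 at 1.59 Å (0.73).

The next thing to look at is the top of the profile, and again the two distances across the ring. There, at 34% of that stretch the energy is 13.3 kcal/mol, with N9-C3 at 2.46 Å (bond order 0.17), O6-C2 at 2.05 Å (0.32). This top is the saddle point itself: the transition state lies at 34% of the stretch of the path in which the bonds change.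

How does that place count on the scale of bond change? The blind forecast that the transition state would be early holds: judged by how far the bond changes have come, the transition state is early.

Which of the two bonds moves when? The computed path says that O6-C2 reaches half of its change at 27% of the stretch of the path in which the bonds change, whereas N9-C3 reaches half of its change at 64% of that stretch. On the sequence: the blind forecast that O6-C2 would change before N9-C3 along the path holds: along the path O6-C2 changes before N9-C3.

Is there any pause or second act along the way? As for the shape of the path, the forecast that the path would run in one stage holds: the path runs in one stage.

How high is the climb, then? The profile has a barrier in electronic energy above the minimum at the reactant end of the path at B3LYP-D3(BJ)/def2-SVP in the gas phase that comes to 13.3 kcal/mol. A single-point energy on the same geometries yields a barrier in electronic energy above the minimum at the reactant end of the path at ωB97M-V/def2-TZVP//B3LYP-D3(BJ)/def2-SVP in the gas phase that comes to 18.0 kcal/mol. Concerning the height, the blind forecast of 24.0 kcal/mol for the barrier in electronic energy above the minimum at the reactant end of the path at B3LYP-D3(BJ)/def2-SVP in the gas phase was 10.7 kcal/mol too high.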